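In `C1CO[B:8]([CH2:5][C:4](C2CCC2)=[O:9])OC1>>C1CO[B:8]([O:9][C:4](C2CCC2)=[CH2:5])OC1`, the bond to be made is B8-O9 and the bond to be broken is B8-C5. As drawn, from left to right, this step is a 1,3-shift of boron from carbon to oxygen in an alpha-boryl ketone. The reactant is a ketone: the carbonyl carbon C4 bears O9 through a double bond, a cyclobutyl ring and the methylene carbon C5. C5 bears two hydrogens and is bonded to C4 and to the boron atom B8. B8 is a member of a six-membered ring, in which it is bonded to two oxygen atoms that are linked to each other by a chain of three methylene carbons. B8 is three-coordinate, and C5 is its one substituent outside that ring. O9 is bonded to C4 alone, and no atom carries a formal charge. In the product, C5-C4 rises to a double bond and C4-O9 drops to a single bond. B8 now bears O9 in place of C5, and O9 bridges B8 and C4. C5 is a terminal methylene end, and C4 now bears O9 through a single bond.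

Geometries from B3LYP-D3(BJ)/def2-SVP; on them electronic energies in the gas phase, barriers from the reactant at its lowest located minimum. -0.5 kcal/mol: by so much this step's barrier moves from B3LYP/def2-SVP, 29.4 kcal/mol, to B3LYP-D3(BJ)/def2-SVP, 28.9 kcal/mol. The class's own record, 88 steps computed alike: a median move of +0.9 kcal/mol, eight of ten from 0.0 kcal/mol to +2.4 kcal/mol: this step lies under the lower end of that span. A median move of +0.9 kcal/mol is less than the scatter around it: the allowance counts for more than the median; the B3LYP-D3(BJ)/def2-SVP barrier of a next step computed alike is estimated from its B3LYP/def2-SVP barrier by adding the class's median, and 1.5 kcal/mol is the allowance: the sum lay that near in eight of ten or more of the steps counted. If nothing is added, this step's barrier at B3LYP/def2-SVP is 0.5 kcal/mol off the one at B3LYP-D3(BJ)/def2-SVP; the sum comes to 30.3 kcal/mol with the median, 1.4 kcal/mol away: within the allowance; on this step the median added makes the miss larger, not smaller; that allowance is the span's longer side from the median: a step can lie beyond the end nearer the median and within the allowance. This step is not among the 88 steps counted.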